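I begin with what the forecaster could see. It saw the two structures, the bonds that change, the level of theory and the medium. It saw no number of the calculation: no energy, no length, no charge. I start from the same drawing.

The reaction as drawn: `C1CC[CH:1]=[N+:5]([O-:6])C1.C[C:9]#[C:8]c1ccco1>>C[C:9]1=[C:8](c2ccco2)[C@H:1]2CCCC[N:5]2[O:6]1`.

As drawn, from left to right, this step is a 1,3-dipolar cycloaddition of a nitrone to an alkyne.

Partner A is `[O-:6][N+:5]1=[CH:1]CCCC1`, which bears C1, N5 and O6, and partner B is `C[C:9]#[C:8]c1ccco1`, which bears C8 and C9.

I read partner A. It is a ring of six atoms, with C1 double-bonded to N5 inside the ring. N5 carries a formal positive charge. O6, attached to N5, carries a formal negative charge. Now partner B. C8 and C9 share a triple bond. C9 bears a methyl group, and C8 bears a furan ring. In the product, two bonds form: C1-C8 and O6-C9. C1-N5 drops to a single bond. C8-C9 drops to a double bond. A new ring of five atoms closes, made of C1, N5, O6, C9 and C8. It is fused to the old ring along C1-N5.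

I follow the forecaster now. The forecaster mistook C1 for the nucleophilic end of the dipole, which in a nitrone is the oxygen. It reasoned that the furyl ring would push density toward C9. It took that to leave C8 as the more electrophilic site, probably wrongly, as C9 is the likelier one. The forecaster argued that the furyl ring should also stabilise any anionic or radical character developing at C8. It expected C1-C8 to be the shorter forming bond at the transition state, and O6-C9 should be the longer one.

The barrier comes next. The forecaster judged the alkyne to be internal and unactivated. It expected the nitrone to have to bend its planar dipole, and the alkyne would have to bend its substituents out of line. Both costs should go into the barrier above the complex of the partners.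

One more question remains, the look of the transition state. The forecaster pictured forming bonds that would remain long and a triple bond that would be only partly rehybridised. It concluded that the transition state would be central.

I turn to the calculation. I check the saddle point. It carries a single imaginary frequency of 342i cm-1.

Now the carbon end of the new ring. The optimised structure has C1-C8 measuring 2.29 Å at the transition state. The forecast of 2.15 Å for C1-C8 is 0.14 Å shorter than the calculated value and counts as a hit.

The oxygen end is next. Here the calculation has O6-C9 measuring 2.04 Å. The forecast of 2.35 Å for O6-C9 is 0.31 Å longer than the calculated value. The guess that C1-C8 would be the shorter forming bond does not hold: O6-C9 is the shorter one.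

For scale, I look at the finished ring, with C1-C8 measuring 1.52 Å at the product end of the path and O6-C9 measuring 1.36 Å.

How much bonding stands behind those distances? The bond orders are of Wiberg's kind, in the IAO basis and the charges are IAO charges, at B3LYP-D3(BJ)/def2-SVP. At the saddle point I count C1-C8 with a bond order of 0.29 at the transition state and O6-C9 with a bond order of 0.33. For the bonds already present in the partners I have C1-N5 with a bond order of 1.41, C8-C9 with a bond order of 2.32 and O6-N5 with a bond order of 1.20.

How far along is that? C1-C8 stands at 30% of its change in bond order, and O6-C9 stands at 31% of its change in bond order. On average the two forming bonds stand at 30% of their change in bond order. The blind forecast that the transition state would be central does not hold: the saddle point is early.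

I compare the two ends. At the transition state, O6-C9 and C1-C8 are about equally far along, with a synchronicity of 0.98 at the transition state. Of the stretching of the two forming bonds in the imaginary mode, C1-C8 makes up 48%. Along the path the bonds change in one stage.

Which orbital pair stands closer? The gap from the HOMO of partner A to the LUMO of partner B at B3LYP-D3(BJ)/def2-SVP, 5.0 eV, is smaller than the gap from the HOMO of partner B to the LUMO of partner A at B3LYP-D3(BJ)/def2-SVP, 5.4 eV. Charge has moved between the partners by this point. Partner A has given up 0.08 e of charge at the transition state, and partner B has taken up 0.08 e of charge at the transition state.

Now the energy. Here the level is ωB97M-V/def2-TZVP//B3LYP-D3(BJ)/def2-SVP in the gas phase, energies are told in free energy (low modes after Grimme, 1 atm) and a barrier is measured from the complex of the two partners, save where something else is named. I take the two ends of the path. The calculation places them at a -36.7 kcal/mol reaction energy at ωB97M-V/def2-TZVP//B3LYP-D3(BJ)/def2-SVP in the gas phase, in free energy (low modes after Grimme, 1 atm), between the minima at the two ends of the path.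

Reshaping the partners has its price. The electronic distortion energy of partner A at B3LYP-D3(BJ)/def2-SVP in the gas phase, 14.2 kcal/mol, and that of partner B, 13.3 kcal/mol, are about the same. The 14.2 kcal/mol of electronic energy to distort partner A, the 13.3 kcal/mol of electronic energy to distort partner B and the electronic interaction energy of -19.5 kcal/mol between them add up to the barrier of 8.0 kcal/mol in electronic energy above the separated molecules at B3LYP-D3(BJ)/def2-SVP in the gas phase.

One climb remains, the one from the complex of the two partners. The calculation arrives at a 22.4 kcal/mol barrier at ωB97M-V/def2-TZVP//B3LYP-D3(BJ)/def2-SVP in the gas phase, in free energy (low modes after Grimme, 1 atm), above the complex of the two partners. The blind forecast of 27.0 kcal/mol for the barrier in free energy (low modes after Grimme, 1 atm) above the complex of the two partners at ωB97M-V/def2-TZVP//B3LYP-D3(BJ)/def2-SVP in the gas phase lies 4.6 kcal/mol over the calculated value.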